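Both sides of this step keep every bond and the same drawing, and only the angle between the two rings is in play. `N#[C:6][c:8]1ccc[cH:9][c:4]1-[c:7]1[s:2]c2ccccc2[c:1]1[CH2:3]C(F)(F)F` The source of energies and structures is the neural network potential OrbMol v2. The moving part is C4-C7, which joins the benzene ring to the thiophene half of the fused bicycle. The step is the passage of two joined aromatic rings through a common plane. Read the surroundings of that bond first. Around C4-C7, C8 bears a cyano group, C9 bears a hydrogen, C1 bears a methylene carbon and S2 is bare. Going through the plane brings C8 past S2 and C9 past C1.

The forecaster saw conjugation pulling the rings toward one plane and three flanking groups opposing it. In this passage the slim cyano group avoided the trifluoroethyl chain and faced S2, which made it the easier flat route. The main strain was taken to be H9 pressing on the methylene carbon on C1, eased by the chain keeping its trifluoromethyl group out of the plane. The cyano carbon C6 was thought to crowd S2 only softly, as the five-membered ring splayed its outer angles and the sulfur contact seemed soft and perhaps faintly attractive. In-plane bending at C4, C7 and the cyano group was counted on to relieve some of the rest, while recovered conjugation offset only part of the cost. The forecaster settled on a modest barrier, far below that of the opposite flat form, and on a start strongly twisted but short of perpendicular, with some conjugation surviving.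

Here is what the calculation found, shape first. The twist of one ring against the other is about 65° in the form it leaves, 4° at the saddle point and about 75° in the form it reaches. The forecast of 60° for the twist at the start was about 5° too narrow. Now look at the contacts the passage sets up. At the transition state, where C8 meets S2, C6···S2 is down to 2.81 Å. Where C9 passes C1, H9···H3 closes to 1.76 Å at the transition state. The torsion C8-C4-C7-C1 measures 176° in the transition state. At the saddle point C4-C7 reads 1.49 Å; it is 1.48 Å in the form it leaves and 1.48 Å in the form it reaches. In the form it leaves the angle C4-C7-S2 is 119°, at the saddle point 118°, in the form it reaches 120°.

Then come the energies. Numbers mean gas-phase electronic energy, counted from the first minimum, unless said otherwise. The step needs a climb of 11.4 kcal/mol in electronic energy to the saddle point. The path started from a single initial conformer. The guess of 6.0 kcal/mol for the barrier in electronic energy turned out 5.4 kcal/mol too low. The full thermal account gives a barrier of 12.8 kcal/mol in free energy at 298 K, low modes after Grimme. The potential approximates ωB97M-V/def2-TZVPD. The descent spans 9.9 kcal/mol in electronic energy for the reverse step. Counted from the start, the final form is 1.5 kcal/mol higher in electronic energy. The free energy of the step at 298 K comes to 1.4 kcal/mol. Only this passage was computed, not the one that brings C8 past C1.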